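`[OH+]=C([C:6](F)=[CH2:5])/[CH:1]=[CH:8]/C(F)(F)F`

A fluorine on C6, a trifluoromethyl group on C8 and a protonated carbonyl group between the two arms that carry them: these are what the step `[OH+]=C([C:6](F)=[CH2:5])/[CH:1]=[CH:8]/C(F)(F)F>>OC1=[CH:1][C@@H:8](C(F)(F)F)[CH2:5][C+:6]1F` shows on and next to its reacting atoms. The step drawn here, read from left to right, is a Nazarov cyclisation.

The reactant `[CH2:5]=[C:6](F)C(=[OH+])/[CH:1]=[CH:8]/C(F)(F)F` is an open-chain cation, and its formal positive charge stands on the oxygen, which also bears a hydrogen. The carbonyl carbon is unlabelled; it carries no further group beyond the two alkenyl arms that it joins. One arm runs through C6 to C5: C6 bears the fluorine and is double-bonded to C5, a methylene end with two hydrogens. The other arm runs through C1 to C8: each of these two carbons bears one hydrogen, and C8 also bears the trifluoromethyl group. The C1-C8 double bond is drawn trans, with the carbonyl carbon on C1 and the trifluoromethyl group on C8 across it. C5 and C8 are the two arm ends, and in the reactant they share no bond. The step joins them: the C5-C8 bond forms. C5-C6 drops to a single bond, and C1-C8 drops to a single bond.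

The product `OC1=[CH:1][C@@H:8](C(F)(F)F)[CH2:5][C+:6]1F` has a new five-membered ring, made up of the former carbonyl carbon, C1, C8, C5 and C6. That former carbonyl carbon now bears a hydroxy group and is drawn with a double bond to C1. C8 is now a stereocentre carrying its hydrogen and the trifluoromethyl group, C5 is a ring methylene, and C6 bears the fluorine and the formal positive charge.

Counted from the reactant at its lowest located minimum: electronic energies, gas phase, geometries from B3LYP-D3(BJ)/def2-SVP throughout. 22.0 kcal/mol at B3LYP-D3(BJ)/def2-SVP, 22.1 kcal/mol at B3LYP-D3(BJ)/def2-TZVP: this step's barrier moves by +0.1 kcal/mol between the two. Over 73 steps of the class, computed alike, that change has a median of -0.4 kcal/mol; its middle eight tenths run from -1.4 kcal/mol to +0.2 kcal/mol: this step lies inside that span. The class's median move, -0.4 kcal/mol, is small: what counts on a next step of this class computed alike is the allowance: the barrier at B3LYP-D3(BJ)/def2-SVP with the median added came within 1.0 kcal/mol of the barrier at B3LYP-D3(BJ)/def2-TZVP in eight of ten or more of these steps. On this step itself 22.0 kcal/mol with the median added gives 21.6 kcal/mol, 0.5 kcal/mol from the 22.1 kcal/mol at B3LYP-D3(BJ)/def2-TZVP: within that allowance; without the median added the miss is 0.1 kcal/mol; this step is itself among the 73 steps counted.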